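The forecaster could see the two drawn reactants, `[H]/N=N/[C:7](O)=[O:5]` and `C[O:2][CH2:6]C`, the single product `[H]/N=N/[C:7](O)([O:5][CH2:6]C)[O:2]C`, and which bonds change between them. It could see no geometry of the saddle point and no energy. From the drawings alone the following can be read. O2-C7 forms and C6-O5 forms, while C6-O2 breaks. The reacting atoms O2, C6, O5 and C7 make up a ring of four atoms at the transition state. In the reactant C6 is a methylene carbon that carries a methyl group and is bonded to O2; in the product the same carbon is bonded to O5, and C7 carries three oxygen atoms beside its nitrogen.

The forecaster reasoned that the four-membered ring would force C6 to exchange its two oxygen partners from one side, where a saturated carbon should want a displacement from the rear. It thought this arrangement strongly unfavourable, and it reasoned that no catalyst or charge would help. For that reason the forecaster expected a very high barrier for two neutral closed-shell molecules. For the geometry, the forecaster pictured C6 as a cation-like ethyl carbon between two oxygen atoms, with both partial bonds expected to be much longer than a normal single bond. The forecaster argued that the methyl group on C6 would take up some positive charge. It expected C6-O2 to be substantially stretched, and it expected C6-O5 to be as long or slightly longer, since it judged the carbonyl oxygen a weak nucleophile. The forecaster pictured the alkyl group as about equally shared between its two oxygen atoms, and it guessed a central transition state.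

The RGD1 data set gives the saddle point and the energies: electronic energies at B3LYP-D3/TZVP in the gas phase, each side as the set optimised it, each molecule on its own. Ours, on the set's geometries, are the bond orders (Wiberg, IAO basis) and the IAO charges, at B3LYP-D3(BJ)/def2-SVP. The set assigned the saddle point to this reaction with a trained classifier, and it reports no path followed from it at a DFT level.

The geometry of the four-membered ring comes before the energies. On the side of the new bond to the ethyl carbon, the optimised saddle point has C6-O5 measuring 2.29 Å at the transition state. The forecast of 2.12 Å for C6-O5 came out 0.17 Å too short. The bond of the ether that breaks is the next to ask about, and here the structure has C6-O2 measuring 2.21 Å. For this second distance, the forecast of 2.02 Å for C6-O2 came out 0.19 Å too short. The remaining contact of the ring appears as O2-C7 measuring 1.54 Å.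

The bond orders say how far each bond has changed in this one picture: O2-C7 has made 74% of its change in bond order, C6-O5 has made 33% of its change in bond order, and C6-O2 has made 66% of its change in bond order. As an overall figure, on average the three forming and breaking bonds stand at 58% of their change in bond order. On the position of the saddle point, the blind forecast that the transition state would be central holds: this is a central transition state.

Now the energies. Between the two sides the calculation finds a reaction energy of -1.2 kcal/mol. The back reaction faces a 63.1 kcal/mol reverse barrier above the product. In the forward direction the data set has a barrier above the separate reactants that comes to 61.9 kcal/mol. Against that figure, the blind forecast of 74.0 kcal/mol for the barrier came out 12.1 kcal/mol too high.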